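All bonds stay in place across this step, and the start and the end share one drawing: `c1ccc2nc(-n3[n:1][c:7]([C:9](=[O:8])[NH:4][c:2]4[c:3](OC)nccc4)[cH:6]c3-c3ccc(cc3)C)ccc2c1`. The carbonyl carbon C9 carries O8 and the pyrazole carbon C7, while N4 carries H4 and the pyridine carbon C2. The neighbouring carbon C3 holds a methoxy group, and the pyrazole bears a quinoline and a methylphenyl ring. The moving part is the bond C9-N4. The motion is a turn around the carbon-nitrogen bond of an N-aryl amide. A full answer gives a forecast and then its test. Energies and structures stem from a neural network potential named OrbMol v2.

A forecaster was given the structures, the kind of step and a remark on the starting form, and no number. The forecaster read the start as an ordinary secondary amide with C2 syn to O8, and with H4 reaching toward both N1 and the methoxy oxygen in a forked hydrogen-bond contact. Turning the bond, the reasoning went, had to break the amide conjugation and these contacts together, at a cost above that of a simple anilide. At the saddle, the forecaster pictured N4 pyramidalizing, with its lone pair lying roughly perpendicular to the carbonyl system and little left to hold C9-N4 short. At the end, with H4 syn to O8, the hydrogen bonds were gone, and the methoxypyridine crowded the pyrazole and had to twist out of plane. The forecaster therefore placed the end form well above the start.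

OrbMol v2 aims to copy ωB97M-V in def2-TZVPD. The geometry comes first. C2 and H4 trade places: C2 is on the side of O8 in the first minimum, H4 in the second minimum. The dihedral angle O8-C9-N4-H4 runs from about 180° through 70° at the saddle point to about 15°. The torsion O8-C9-N4-C2 is about 0° in the first minimum, -65° in the transition state and about -165° in the second minimum. At the saddle point C2 and H4 straddle the carbonyl plane and lean toward O8. How does the moving bond respond? C9-N4 passes from 1.36 Å in the first minimum to 1.44 Å at the saddle point and to 1.37 Å in the second minimum. The forecast of 1.43 Å for the axis at the transition state was 0.01 Å too short. C9-O8 passes from 1.22 Å through 1.20 Å in the transition state to 1.22 Å. The total of the bond angles around N4 is 360° in the first minimum, about 345° in the transition structure and 360° in the second minimum. Only one of the two paths over the top was computed. H4···N1 passes from 2.3 Å in the first minimum to 3.4 Å at the saddle and to 3.8 Å in the second minimum. The group joined through C2-N4 turns as well. The tilt about C2-N4, counted from flat, goes from about 0° in the first minimum to about 25° in the transition state and to about 35° in the second minimum. In the first minimum the tilt about C9-C7, counted from flat, is about 0°, at the transition state about 0°, in the second minimum about 30°.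

The energies complete the answer. The scale is gas-phase electronic energy, from the first minimum. The computation finds a saddle point 19.4 kcal/mol above the start. One initial conformer lies behind the barrier. The guess for the barrier, 19.0 kcal/mol, ended up 0.4 kcal/mol too low. The step ends 7.2 kcal/mol above its start, which leaves a barrier of 12.2 kcal/mol for the way back. For the end minus the start the guess was 7.5 kcal/mol, 0.3 kcal/mol too high.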